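On seeing `CC(C)(CO)N1NC1=O` and `CC(C)=NNC(=O)CO` side by side, the forecaster thought of a four-centre alkyl shift. The labelled reaction is `C[C:6](C)([N:8]1N[C:9]1=O)[CH2:2]O>>C[C:6](C)=[N:8]N[C:9](=O)[CH2:2]O`. What can be read off the drawing? In the reactant C6 carries two methyl groups, the hydroxymethyl carbon C2 and the ring nitrogen N8, and N8 sits in a three-membered ring with a second nitrogen and the carbonyl carbon C9. In the product C2 is bonded to C9, the small ring is gone, and C6 is doubly bonded to N8. Three bonds are therefore made or unmade: C2-C6 breaks, C9-N8 breaks, C2-C9 forms. The reacting atoms C2, C6, N8 and C9 make up a ring of four.

How high should such a step stand? The forecaster reasoned that a migrating carbon bridging two centres at once would pay for poor overlap in a four-membered arrangement. It thought that C2 would migrate as a saturated carbon with scant electronic help from its neighbours. The forecaster argued that the carbonyl would make C9 a reasonable place to land, and that the methyl groups and the nitrogen lone pair should steady a positive character growing at C6. From these opposing reasons the forecaster inferred a costly barrier that would remain feasible.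

What would the geometry look like? The forecaster pictured the new C2-C9 contact as still long at the saddle point. It expected the C9-N8 ring bond to be stretched beyond a normal length yet unsevered. The forecaster reasoned that release of energy should pull the saddle point toward the reactant side, while the stiff four-centre frame would demand progress in all three bond changes at once. Weighing the two, the forecaster judged that the transition state would be central.

What has to be known first is the geometry. The calculation gives C2-C6 at 2.30 Å and C9-N8 at 1.53 Å and C2-C9 at 2.03 Å at the transition state. Lengths alone leave open how much bonding is left, and a definition is needed for that: by bond order is meant the Wiberg bond order in the IAO basis, by charge the IAO charge, at B3LYP-D3(BJ)/def2-SVP on the data set's geometries. The calculation then gives a bond order of 0.29 for C2-C6 at the transition state, a bond order of 0.68 for C9-N8 and a bond order of 0.42 for C2-C9. For the bond that gains double-bond character in the drawing, it gives a bond order of 1.18 for C6-N8. On the share of change in each: C2-C6 has made 69% of its change in bond order, and C9-N8 has made 36% of its change in bond order. For the new bond, C2-C9 has made 45% of its change in bond order. On the two breaking bonds: C2-C6 is further along than C9-N8 at the transition state. Over all three, on average the three forming and breaking bonds stand at 50% of their change in bond order at the transition state.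

Where does the charge sit on the four reacting atoms? The calculation finds a charge of -0.16 e on C2 and a charge of 0.46 e on C9. It also finds a charge of -0.23 e on N8 and a charge of 0.22 e on C6.

Now the energies, which need a convention: the level is B3LYP-D3/TZVP in the gas phase and the energies are given in electronic energy, unless something else is named; a barrier is counted from the reactant as the data set optimised it on its own. The RGD1 data set gives the energies, at B3LYP-D3/TZVP; ours, on the set's geometries, are the bond orders and charges, at B3LYP-D3(BJ)/def2-SVP; the set assigned the saddle point to this reaction with a trained classifier, and it reports no path followed from it at a DFT level. The data set lists this step in the opposite direction: the side told here as the reactant is the one that it lists as the product, and the barrier told here is counted from the data set's own energies of the saddle point and of that side. How high is the saddle point? The calculation gives a 71.9 kcal/mol barrier in electronic energy at B3LYP-D3/TZVP in the gas phase (above the reactant as the data set optimised it on its own). What separates the two sides? The calculation gives a -33.0 kcal/mol reaction energy in electronic energy at B3LYP-D3/TZVP in the gas phase (between the molecules of the two sides, each as the data set optimised it on its own). For the back reaction the calculation gives a reverse barrier in electronic energy at B3LYP-D3/TZVP in the gas phase (above the product as the data set optimised it on its own) that comes to 104.9 kcal/mol.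

That leaves the verdicts, item by item. On the barrier: the blind forecast of 38.0 kcal/mol for the barrier in electronic energy at B3LYP-D3/TZVP in the gas phase (above the reactant as the data set optimised it on its own) came out 33.9 kcal/mol too low. On the ring bond: the blind forecast of 1.85 Å for C9-N8 at the transition state came out 0.32 Å too long. On the new carbon-carbon bond: the forecast of 2.15 Å for C2-C9 came out 0.12 Å too long, which counts as a hit. On the place of the saddle point: the blind forecast that the transition state would be central holds: the transition state is central.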